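How do `O=C=CCl` and `CC(C)=C=O` become one ring, and what happens along the way?

Good question, and the place to begin is the drawing, with the groups on each reacting atom. Take `O=[C:9]=[CH:5]Cl`. C9 is double-bonded to an oxygen on one side and to C5 on the other, and C5 carries a chlorine and a hydrogen. Now take `C[C:2](C)=[C:1]=O`. C1 is double-bonded to an oxygen on one side and to C2 on the other, and C2 carries two methyl groups. Each molecule brings a carbon with an oxygen on it, next to a carbon with its own substituents.

The product is `C[C:2]1(C)[C:9](=O)[C@@H:5](Cl)[C:1]1=O`, and its ring has four members. Walk around that ring and you meet C2, C9, C5 and C1 in turn. C2 still holds its two methyl groups, C5 still holds the chlorine and the hydrogen, and C9 and C1 each hold an oxygen as a carbonyl group. The two carbonyl carbons are not neighbours in the ring: each sits between C2 and C5.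

As drawn, from left to right, this step is a [2+2] cycloaddition of two ketenes to a cyclobutane-1,3-dione.

Now compare the two ends of the reaction bond by bond. C5-C1 forms, and C9-C2 forms. C5-C9 drops to a single bond, and C2-C1 drops to a single bond. Each new bond joins a carbon of one molecule to a carbon of the other.

That leaves three things the drawing cannot tell you. Where on the path does the transition state lie? How high is it? And do the two new bonds change together, or one after the other?

For those we turn to the calculation, and you need to know its terms. The level is B3LYP-D3(BJ)/def2-SVP in the gas phase and the energies are given in electronic energy, unless something else is named; a barrier is counted from the complex of the two partners. The charges are IAO charges and the bond orders are of Wiberg's kind, in the IAO basis.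

Begin with the two pairs of carbons that have to join, C5 with C1 and C9 with C2, and note for each pair its distance and its bond order. 2% into the stretch of the path in which the bonds change, the electronic energy at B3LYP-D3(BJ)/def2-SVP in the gas phase stands at 14.3 kcal/mol above the complex of the two partners; C5-C1 is 2.36 Å long (bond order 0.11), C9-C2 is 3.09 Å long (0.01).

Next, look for the highest point of the energy along the path. The transition state comes at 21% of the stretch of the path in which the bonds change. The climb to it comes out as a barrier of 23.7 kcal/mol in electronic energy above the complex of the two partners at B3LYP-D3(BJ)/def2-SVP in the gas phase. Beside that stands a barrier of 27.6 kcal/mol in electronic energy above the complex of the two partners at ωB97M-V/def2-TZVP//B3LYP-D3(BJ)/def2-SVP in the gas phase.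

How far have the bond changes come at that spot? Judged by how far the bond changes have come, the transition state is early. And what of the two new bonds, taken one by one? C5-C1 is further along than C9-C2 at the transition state.

Now follow them through the whole stretch. Along the path the bonds change in one stage. Along the path C9-C2 lags behind C5-C1. C5-C1 reaches half of its change at 19% of the stretch of the path in which the bonds change, and C9-C2 reaches half of its change at 66% of that stretch.

Finally, go to the end of that stretch and read the same two pairs of carbons once more. 100% into the stretch of the path in which the bonds change, the electronic energy at B3LYP-D3(BJ)/def2-SVP in the gas phase stands at 9.1 kcal/mol below the complex of the two partners; C5-C1 is 1.53 Å long (bond order 0.93), C9-C2 is 1.70 Å long (0.81). At 100% of that stretch the path is not yet at its end: the energy there lies 19.1 kcal/mol above the minimum at the product end of the path. The step has a reaction energy in electronic energy between the minima at the two ends of the path at B3LYP-D3(BJ)/def2-SVP in the gas phase that comes to -28.2 kcal/mol.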